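Student: What has to change in `CC[O:2][C:8]1(CO[Si](C)(C)C)[N:1]=[N:4]1>>CC[O:2][C:8]CO[Si](C)(C)C.[N:1]#[N:4]`, and how far does the barrier of this step depend on the way it is calculated?

Tutor: Two bonds have to break, C8-N1 and C8-N4. The step drawn here, read from left to right, is a loss of dinitrogen from a diazirine to a carbene. The reactant has a ring of three atoms, C8, N1 and N4, with a double bond drawn between the two nitrogens. C8 is the one carbon of that ring, and it carries no hydrogen: beside its two nitrogens it bears the ethoxy group, through O2, and a methylene group. That methylene carbon is bonded to an oxygen, and this oxygen to a silicon with three methyl groups, which makes a trimethylsilyl ether. C8-N1 and C8-N4 are the two links between C8 and the nitrogen pair, and with both of them broken the one molecule becomes two. N1 and N4 leave as dinitrogen, with N1-N4 drawn as a triple bond. C8 now bears just two bonds, to O2 and to the methylene carbon.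

Gas phase, electronic energies, barriers from the reactant at its lowest located minimum; the geometries come from B3LYP-D3(BJ)/def2-SVP. From B3LYP/def2-SVP to B3LYP-D3(BJ)/def2-SVP this step's barrier goes from 25.1 kcal/mol to 24.7 kcal/mol: by -0.4 kcal/mol. That move has a median of -0.3 kcal/mol in its class (106 steps computed alike) and runs from -0.8 kcal/mol to +0.6 kcal/mol in eight of ten: this step lies inside that span. At -0.3 kcal/mol the class's median move adds little, so the allowance matters most; take the barrier at B3LYP/def2-SVP of a next step computed alike and add the median of its class; the barrier at B3LYP-D3(BJ)/def2-SVP should lie within 0.9 kcal/mol of that: eight of ten or more of the counted steps lay inside. The bare distance between this step's two barriers is 0.4 kcal/mol; the class's median added gives a sum of 24.8 kcal/mol, 0.1 kcal/mol away: within the allowance. This step is one of the 106 steps counted.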